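On seeing `C/[CH:7]=[C:3](C)/[CH:6]=[C:8](/N)O` and `C[C:3]1=[CH:6][C@:8](N)(O)[C@@H:7]1C`, the forecaster thought of a thermal ring closure of an open diene involving four electrons. The drawn structures show the frame of that reading. C7, C3, C6 and C8 form a chain of four carbon atoms. C7 carries a methyl group and a hydrogen atom, C3 carries a methyl group, and C8 carries the amino group and the hydroxy group. The two chain ends are joined in the product, so a ring of four atoms closes. C8-C7 forms. C8-C6 drops to a single bond, C3-C6 rises to a double bond, and C3-C7 drops to a single bond.

The forecaster reasoned that closing an open conjugated chain to a small ring should cost energy overall. It reasoned that the barrier would therefore have to lie above that cost. The forecaster argued that C8 would give up the conjugation of its two heteroatom groups with the chain on becoming a saturated carbon, and that this loss should add to the price. The forecaster thought that the same two groups could soften radical-like character developing at C8, which should keep the barrier from going further up. The forecaster concluded that the barrier should come out close to that of the parent unsubstituted closure, slightly above it. For the new bond the forecaster expected a distance typical of a conrotatory closure. Since the forecaster judged the step to cost energy, it expected the saddle point to lie near the product side.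

The geometry of the calculated path comes next. The reacting atoms form a ring of four atoms at the saddle point, and the path runs in one stage. The calculation gives C8-C7 measuring 2.18 Å at the transition state, and then C8-C7 measuring 1.61 Å at the product end of the path. A word on definitions is needed here: bond orders are Wiberg bond orders in the IAO basis and charges are IAO charges, at B3LYP-D3(BJ)/def2-SVP. The calculation assigns the new bond a C8-C7 bond order of 0.45 at the transition state, and C8-C7 has covered 47% of the way to its product bond order. Along the old chain it gives a C8-C6 bond order of 1.17, a C3-C6 bond order of 1.58 and a C3-C7 bond order of 1.26. The polarity of the two ends can be followed through the charges. The calculation finds a charge of 0.34 e on C8 at the reactant end of the path and a charge of -0.21 e on C7. At the saddle point it finds a charge of 0.34 e on C8 at the transition state and a charge of -0.23 e on C7.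

The remaining question is the height of the climb. The convention is this: unless something else is named, an energy here is an electronic energy at ωB97M-V/def2-TZVP on geometries from B3LYP-D3(BJ)/def2-SVP in the gas phase, and a barrier is counted from the minimum at the reactant end of the path. For the closure, the same saddle point gives a barrier in electronic energy above the minimum at the reactant end of the path in the gas phase of 43.4 kcal/mol at B3LYP-D3(BJ)/def2-SVP, 45.0 kcal/mol at M06-2X/def2-TZVP and 43.6 kcal/mol at ωB97M-V/def2-TZVP. For the balance between the two minima the calculation gives a reaction energy of 13.1 kcal/mol in electronic energy between the minima at the two ends of the path at ωB97M-V/def2-TZVP//B3LYP-D3(BJ)/def2-SVP in the gas phase.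

The verdicts can now be set beside these values. On the barrier: the blind forecast of 42.0 kcal/mol for the barrier in electronic energy above the minimum at the reactant end of the path at ωB97M-V/def2-TZVP//B3LYP-D3(BJ)/def2-SVP in the gas phase came out 1.6 kcal/mol too low, which counts as a hit. On the length of the new bond: the blind forecast of 2.15 Å for C8-C7 at the transition state came out 0.03 Å too short, which counts as a hit. On the position of the saddle point along the path: the blind forecast that the transition state would be late does not hold: the saddle point is central.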